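Student: What does "the barrier" mean for this rearrangement, and how high is it?

Tutor: Start with the structure, `CC(C)C[C:9]#[C:2][CH2:4][O:8][CH:6]=[CH2:7]`. An isobutyl group sits on the alkyne carbon C9. The other alkyne carbon, C2, carries the methylene C4, which is bonded to the ether oxygen O8. On the far side of O8 stands an unsubstituted vinyl group, C6 and C7. On the way to `CC(C)C[C:9]([CH2:7][CH:6]=[O:8])=[C:2]=[CH2:4]`, C7-C9 forms and O8-C4 breaks. C6-O8 rises to a double bond and C4-C2 rises to a double bond, while C7-C6 drops to a single bond and C9-C2 drops to a double bond. What was an alkyne ends as an allene, and the vinyl ether ends as an aldehyde. At the transition state the reacting atoms form a ring of six atoms.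

From the structures alone, the forecaster reasoned that a thermal shift of this sort should need temperatures above ambient. It thought that the isobutyl group would change the height only slightly. The forecaster argued that an alkyne should be a poorer partner than an alkene, so it expected a somewhat greater climb than for the allyl analogue. For the energy of reaction, the forecaster expected the new carbonyl group to be the driving force, and it reasoned that making an allene would take some of that back.

Before any energy comes the convention: barriers are counted from the reactant at its lowest located minimum; unless something else is named they are given in electronic energy, in the gas phase, at ωB97M-V/def2-TZVP//B3LYP-D3(BJ)/def2-SVP. In that convention the saddle point stands for a barrier of 33.2 kcal/mol in electronic energy above the reactant at its lowest located minimum at ωB97M-V/def2-TZVP//B3LYP-D3(BJ)/def2-SVP in the gas phase. On the height, the blind forecast of 31.0 kcal/mol for the barrier in electronic energy above the reactant at its lowest located minimum at ωB97M-V/def2-TZVP//B3LYP-D3(BJ)/def2-SVP in the gas phase came out 2.2 kcal/mol too low. The products' side yields a reaction energy in electronic energy between the separate, relaxed molecules of the two sides at ωB97M-V/def2-TZVP//B3LYP-D3(BJ)/def2-SVP in the gas phase that comes to -19.3 kcal/mol. The blind forecast of -13.0 kcal/mol for the reaction energy in electronic energy between the separate, relaxed molecules of the two sides at ωB97M-V/def2-TZVP//B3LYP-D3(BJ)/def2-SVP in the gas phase came out 6.3 kcal/mol too high.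

Now the starting point of the count. Counting from where the path itself ends on the reactant side leads to a barrier of 32.1 kcal/mol in electronic energy above the minimum at the reactant end of the path at ωB97M-V/def2-TZVP//B3LYP-D3(BJ)/def2-SVP in the gas phase.

Then the level of theory, on unchanged geometries: with the saddle point and the minima on both sides kept as optimised at B3LYP-D3(BJ)/def2-SVP, the barrier in electronic energy above the reactant at its lowest located minimum in the gas phase comes to 28.7 kcal/mol at B3LYP-D3(BJ)/def2-SVP, 29.7 kcal/mol at B3LYP/6-31G(d), 27.3 kcal/mol at B3LYP-D3(BJ)/def2-TZVP and 33.2 kcal/mol at ωB97M-V/def2-TZVP. Against the geometry's own level, going from B3LYP-D3(BJ)/def2-SVP to B3LYP/6-31G(d)//B3LYP-D3(BJ)/def2-SVP, in electronic energy in the gas phase, moves the barrier, counted from the reactant at its lowest located minimum, by 1.0 kcal/mol, which counts as about the same. For the other basis, going from B3LYP-D3(BJ)/def2-SVP to B3LYP-D3(BJ)/def2-TZVP//B3LYP-D3(BJ)/def2-SVP, in electronic energy in the gas phase, lowers the barrier, counted from the reactant at its lowest located minimum, by 1.4 kcal/mol.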